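Look at what is drawn before you think about energies. In the dipole `CC(=O)/[CH:2]=[N+:9](/C)[O-:5]`, C2 carries an acetyl group and a hydrogen and is double-bonded to N9. N9 carries a methyl group and a positive charge, and its neighbour O5 carries the negative charge. Now the alkene `FC(F)(F)C(F)(F)[CH:7]=[CH2:3]`: C7 carries a hydrogen and the pentafluoroethyl group, and C3 is a bare methylene end.

Which ends can meet? You have two ways to pair them. The first pairing is this one: `CC(=O)/[CH:2]=[N+:9](/C)[O-:5].FC(F)(F)C(F)(F)[CH:7]=[CH2:3]>>CC(=O)[C@@H:2]1[N:9](C)[O:5][CH2:3][C@H:7]1C(F)(F)C(F)(F)F`. C2-C7 forms and O5-C3 forms. The second pairing is this one: `CC(=O)/[CH:2]=[N+:9](/C)[O-:5].FC(F)(F)C(F)(F)[CH:7]=[CH2:3]>>CC(=O)[C@H:2]1[N:9](C)[O:5][C@@H:7](C(F)(F)C(F)(F)F)[CH2:3]1`. C2-C3 forms and O5-C7 forms. Either way a ring of five atoms closes. In both pairings C2-N9 drops to a single bond, and C7-C3 drops to a single bond. Each pairing also comes in two shapes. In the endo form the pentafluoroethyl group points to the side of the dipole's middle atom, and in the exo form it points away from it. That makes four paths: the first pairing gives the endo and the exo substituted carbon at carbon paths, and the second gives the endo and the exo substituted carbon at oxygen paths.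

What should you expect from these structures alone? The forecaster reasoned that both frontier orbitals of the alkene would have their larger lobe on C3. It reasoned that the dipole would act mostly through its carbon end, so C2 should seek C3. Putting C7 next to O5 would also keep the pentafluoroethyl group away from the acetyl group on C2. The forecaster expected that both paths with the substituted carbon at oxygen would lie below both paths with the substituted carbon at carbon. The forecaster thought that the pentafluoroethyl group would offer only its size, and exo should lie below endo within each pairing. The forecaster expected that the endo substituted carbon at carbon path would have the highest barrier of the four.

What follows is electronic energy at ωB97M-V/def2-TZVP on geometries from B3LYP-D3(BJ)/def2-SVP in the gas phase wherever nothing else is named, with each barrier counted from the separated molecules. On the order of the four barriers, the blind forecast that the barriers would rise in the order the exo substituted carbon at oxygen path, the endo substituted carbon at oxygen path, the exo substituted carbon at carbon path and the endo substituted carbon at carbon path does not hold: in rising order of the barrier in electronic energy above the separated molecules at ωB97M-V/def2-TZVP//B3LYP-D3(BJ)/def2-SVP in the gas phase: the endo substituted carbon at carbon path, 9.5 kcal/mol; the endo substituted carbon at oxygen path, 12.2 kcal/mol, and the exo substituted carbon at oxygen path, 12.2 kcal/mol, about the same; the exo substituted carbon at carbon path, 13.4 kcal/mol.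

Now set two of the paths side by side. The endo substituted carbon at carbon path is favoured over the exo substituted carbon at oxygen path, of the paths computed. In numbers, the barrier in electronic energy above the separated molecules at ωB97M-V/def2-TZVP//B3LYP-D3(BJ)/def2-SVP in the gas phase of the exo substituted carbon at oxygen path lies 2.7 kcal/mol above that of the endo substituted carbon at carbon path. Against the remaining oxygen path, the barrier in electronic energy above the separated molecules at ωB97M-V/def2-TZVP//B3LYP-D3(BJ)/def2-SVP in the gas phase of the endo substituted carbon at oxygen path lies 2.7 kcal/mol above that of the endo substituted carbon at carbon path. Within the first pairing, the barrier in electronic energy above the separated molecules at ωB97M-V/def2-TZVP//B3LYP-D3(BJ)/def2-SVP in the gas phase of the endo substituted carbon at carbon path lies 3.9 kcal/mol below that of the exo substituted carbon at carbon path. Across all four you have a range of 3.9 kcal/mol between the lowest and the highest value of the barrier in electronic energy above the separated molecules at ωB97M-V/def2-TZVP//B3LYP-D3(BJ)/def2-SVP in the gas phase in the series.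

Now go inside the transition states. Bond orders are Wiberg bond orders in the IAO basis, at B3LYP-D3(BJ)/def2-SVP. How far have the new bonds come?

Take the endo substituted carbon at carbon path. C2-C7 has made 38% of its change in bond order at the transition state of the endo substituted carbon at carbon path, and O5-C3 has made 46% of its change in bond order. The two forming bonds have made 42% of their change in bond order on average. Beside that stands a synchronicity of 0.90 at the transition state of the endo substituted carbon at carbon path. The transition state of the endo substituted carbon at carbon path is central.

Go over to the second pairing, in its exo form. C2-C3 has made 42% of its change in bond order at the transition state of the exo substituted carbon at oxygen path, and O5-C7 has made 35% of its change in bond order. The two forming bonds have made 39% of their change in bond order on average. With that you have a synchronicity of 0.91 at the transition state of the exo substituted carbon at oxygen path. The transition state of the exo substituted carbon at oxygen path is early.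

Return to the first pairing, this time in its exo form. C2-C7 has made 38% of its change in bond order at the transition state of the exo substituted carbon at carbon path, and O5-C3 has made 44% of its change in bond order. The two forming bonds have made 41% of their change in bond order on average. The structure comes with a synchronicity of 0.93 at the transition state of the exo substituted carbon at carbon path. The transition state of the exo substituted carbon at carbon path is central.

That leaves the second pairing in its endo form. C2-C3 has made 43% of its change in bond order at the transition state of the endo substituted carbon at oxygen path, and O5-C7 has made 37% of its change in bond order. The two forming bonds have made 40% of their change in bond order on average. Here you find a synchronicity of 0.93 at the transition state of the endo substituted carbon at oxygen path. The transition state of the endo substituted carbon at oxygen path is early.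

And what of the four products? In rising order of the reaction energy in electronic energy between the separate, relaxed molecules of the two sides at ωB97M-V/def2-TZVP//B3LYP-D3(BJ)/def2-SVP in the gas phase: the endo substituted carbon at carbon path, -34.5 kcal/mol, and the endo substituted carbon at oxygen path, -34.4 kcal/mol, and the exo substituted carbon at oxygen path, -34.3 kcal/mol, about the same; the exo substituted carbon at carbon path, -29.7 kcal/mol.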